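The bonds to be made and broken are read off this reaction: `C/[N:7]=[CH:1]/[CH:8]=[CH:3]\[O:2][C:4](=O)c1ccc([N+](=O)[O-])cc1>>C[N:7](/[CH:1]=[CH:8]\[CH:3]=[O:2])[C:4](=O)c1ccc([N+](=O)[O-])cc1`. As drawn, from left to right, this step is a 1,5-shift of an acyl group from oxygen to nitrogen. N7-C4 is the bond to be made, and O2-C4 is the bond to be broken. The reactant is one open chain with an imine at one end and an enol ester at the other. N7 carries a methyl group and is double-bonded to C1, which bears one hydrogen. C1 is joined by a single bond to C8, and C8 is double-bonded to C3; each of these two carbons bears one hydrogen. C3 carries O2, the ester oxygen, which is tied to the carbonyl carbon C4. C4 holds its own carbonyl oxygen and a benzene ring with a nitro group para to it. Across the C8-C3 double bond, C1 and O2 stand cis; across the N7-C1 double bond, the methyl group and C8 stand trans. The acyl group moves whole: C4 keeps its carbonyl oxygen and its ring, and changes only the atom it is bonded to, from O2 to N7. Along the chain, N7-C1 drops to a single bond, C1-C8 rises to a double bond, C8-C3 drops to a single bond, and C3-O2 rises to a double bond. The product is an amide at N7, which now bears the methyl group, C1 and C4, and an aldehyde at C3, where O2 is a carbonyl oxygen. Across the new C1-C8 double bond, N7 and C3 stand cis. Both barriers are electronic energies in the gas phase, counted from the reactant at its lowest located minimum, on geometries from B3LYP-D3(BJ)/def2-SVP. At B3LYP-D3(BJ)/def2-SVP this step's barrier is 11.0 kcal/mol, at ωB97M-V/def2-TZVP 12.7 kcal/mol: a move by +1.7 kcal/mol. Eight of ten of the 96 steps of its class computed alike show a move between +1.2 kcal/mol and +3.1 kcal/mol, with a median of +2.3 kcal/mol: this step lies inside that span. In eight of ten or more of these steps the class's median, added to the barrier at B3LYP-D3(BJ)/def2-SVP, gave the barrier at ωB97M-V/def2-TZVP to within 1.1 kcal/mol: on a next step of the class computed alike allow for that much. On this step itself 11.0 kcal/mol with the median added gives 13.3 kcal/mol, 0.6 kcal/mol from the 12.7 kcal/mol at ωB97M-V/def2-TZVP: within that allowance; taken as it is, the barrier at B3LYP-D3(BJ)/def2-SVP misses that at ωB97M-V/def2-TZVP by 1.7 kcal/mol; this step is itself among the 96 steps counted.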